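A: The forecaster had the drawn structures and the list of bonds that change, and it had no number from the calculation. This is the step: `c12CCC[C@@H](N(Cc3nc4ccccc4[nH]3)C/C=C/C[NH2+:6][C@:8](C)([O-:2])Oc3ccccc3)c1nccc2.[nH:4]1cccc[c:10]1=[O:7]>>C(/C=C/CN(Cc1nc2c(cccc2)[nH]1)[C@H]1c2ncccc2CCC1)[NH:6][C@:8](C)([OH:2])Oc1ccccc1.c1ccc[n:4][c:10]1[OH:7]`.

B: What kind of step is that?

A: The drawing shows a proton relay via 2-pyridone which converts a zwitterionic tetrahedral adduct into the neutral form.

B: Read me the atoms that matter.

A: In the substrate, C8 carries a methyl group, a phenoxy group, O2 with a formal negative charge and N6 with a formal positive charge. N6 also bears H6. The pyridone holds H4 on its ring nitrogen N4 and has O7 on C10. Two bonds form, O2-H4 and H6-O7, and two break, N6-H6 and N4-H4.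

B: What did the forecaster make of the charges?

A: The forecaster judged the charge-separated adduct to be poorly stabilised. The alkoxide should be a very strong base, and the neighbouring ammonium should be a strong acid.

B: And what would the barrier have to pay for?

A: The forecaster reasoned that the barrier would pay only for compressing the contacts between the two molecules and for a small shift of the heavy atoms.

B: What did it picture at the saddle point for the proton on the pyridone?

A: The forecaster expected the alkoxide to pull hard on the pyridone. H4 should then sit closer to O2 than to N4, in a new bond that should be stretched past a normal hydroxyl bond.

B: And the other proton?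

A: The developing pyridonate oxygen should then pull H6 from N6. N6-H6 should be stretched at the saddle point, since the proton should begin to leave as negative charge builds on O7.

B: Then the energies, please.

A: The neural network potential OrbMol v2 supplied energies and geometries. The zero is the starting minimum, in gas-phase electronic energy, where nothing else is named; in that minimum the molecules lie together as a single complex. The barrier rests on one starting conformer.

B: What separates the two minima?

A: The step comes with a -4.1 kcal/mol reaction energy between the path's two minima, where the products lie together as one complex.

B: How high is the climb?

A: The step has a barrier of 4.3 kcal/mol. The blind forecast of 3.0 kcal/mol for the barrier lay 1.3 kcal/mol too low.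

B: Now the bonds. Begin with H4 on the pyridone side.

A: The calculation finds an N4-H4 distance of 1.05 Å at the path's start and N4-H4 measuring 1.30 Å at the saddle.

B: And on the side of O2?

A: The new bond shows O2-H4 of length 0.99 Å at the path's end and O2-H4 measuring 1.19 Å in the transition state. The forecast of 1.20 Å for O2-H4 proved 0.01 Å too long.

B: What do the bond orders say about those two?

A: Wiberg bond orders are those of GFN2-xTB. The saddle point carries O2-H4 with a bond order of 0.46 in the transition state and N4-H4 with a bond order of 0.41.

B: Now H6, where it meets O7.

A: The optimised structures give H6-O7 at 1.00 Å in the path's last minimum and H6-O7 measuring 1.39 Å at the transition state. Across the two new bonds, H6-O7 in the transition structure, 1.39 Å, is longer than O2-H4, 1.19 Å.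

B: Which bond orders belong to the H6 bonds and the heavy atoms?

A: For H6, the saddle point has H6-O7 with a bond order of 0.26 at the saddle point and N6-H6 with a bond order of 0.63. Beside them stand C8-O2 with a bond order of 1.14 and O7-C10 with a bond order of 1.37.

B: That leaves the length of the bond from N6 to H6.

A: On N6, the computed structures have an N6-H6 separation of 1.05 Å at the start of the path and N6-H6 measuring 1.14 Å at the transition state. The guess of 1.15 Å for N6-H6 lay 0.01 Å too long. The potential was trained to match ωB97M-V in def2-TZVPD. A fit to DFT on like steps lowered the energy of the saddle point by three tenths of a kcal/mol.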